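`O=[S:4]1(=O)[CH2:6][CH:2]=[C:1](c2ccc(Cl)cc2)[CH2:8]1`

A sulfur atom, S4, carries two oxygens and sits in a five-membered ring between two methylene carbons, C6 and C8. Next to C6 stands C2, which bears one hydrogen. Next to C8 stands C1, which bears a para-chlorophenyl group, and the ring's double bond joins C1 to C2. Neither carbon bonded to sulfur carries the aryl group directly. The reaction as drawn is `O=[S:4]1(=O)[CH2:6][CH:2]=[C:1](c2ccc(Cl)cc2)[CH2:8]1>>O=[S:4]=O.Clc1ccc([C:1]([CH:2]=[CH2:6])=[CH2:8])cc1`. As drawn, from left to right, this step is a cheletropic loss of sulfur dioxide from a 3-sulfolene to a diene.

Which bonds have to change? Both bonds to sulfur break, C6-S4 and C8-S4, and the sulfur leaves with its two oxygens. C6-C2 rises to a double bond and C1-C8 rises to a double bond, while C2-C1 drops to a single bond. The aryl group stays on C1, which now belongs to the four-carbon chain C6, C2, C1, C8.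

What should the climb cost? The forecaster reasoned that the aryl group would conjugate with the developing diene. It expected a barrier like those of thermal sulfolene decompositions, reduced slightly by that conjugation.

And what should the whole step cost? The forecaster argued that two carbon-sulfur bonds would give way to a strong carbon-carbon pi system and a very stable small molecule. It judged the gain in electronic energy to be small. The forecaster concluded that the reaction would be somewhat endothermic in electronic energy, since the favourable entropy of releasing a gas would not be counted.

How high is the saddle point, then? Barriers are counted from the reactant at its lowest located minimum; unless something else is named they are given in electronic energy, in the gas phase, at ωB97M-V/def2-TZVP//B3LYP-D3(BJ)/def2-SVP. The calculation finds a barrier in electronic energy above the reactant at its lowest located minimum at ωB97M-V/def2-TZVP//B3LYP-D3(BJ)/def2-SVP in the gas phase that comes to 33.8 kcal/mol. The blind forecast of 33.0 kcal/mol for the barrier in electronic energy above the reactant at its lowest located minimum at ωB97M-V/def2-TZVP//B3LYP-D3(BJ)/def2-SVP in the gas phase lies 0.8 kcal/mol under the calculated value and counts as a hit.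

Is there a second place to start the count? The minimum at the reactant end of the path is a starting point of its own. That count yields a barrier in electronic energy above the minimum at the reactant end of the path at ωB97M-V/def2-TZVP//B3LYP-D3(BJ)/def2-SVP in the gas phase that comes to 33.8 kcal/mol.

What do other levels make of the same geometries? With the saddle point and the minima on both sides kept as optimised at B3LYP-D3(BJ)/def2-SVP, the barrier in electronic energy above the reactant at its lowest located minimum in the gas phase comes to 20.0 kcal/mol at B3LYP-D3(BJ)/def2-SVP, 22.7 kcal/mol at B3LYP-D3(BJ)/6-31G(d), 27.5 kcal/mol at PBE0-D3(BJ)/def2-SVP, 29.3 kcal/mol at ωB97X-D/6-311+G(d,p) and 33.8 kcal/mol at ωB97M-V/def2-TZVP. Each of the other levels can also be set against the level of the geometries. In electronic energy in the gas phase, the change from B3LYP-D3(BJ)/def2-SVP to B3LYP-D3(BJ)/6-31G(d)//B3LYP-D3(BJ)/def2-SVP raises the barrier, counted from the reactant at its lowest located minimum, by 2.7 kcal/mol. Next, in electronic energy in the gas phase, the change from B3LYP-D3(BJ)/def2-SVP to PBE0-D3(BJ)/def2-SVP//B3LYP-D3(BJ)/def2-SVP raises the barrier, counted from the reactant at its lowest located minimum, by 7.5 kcal/mol. Likewise, in electronic energy in the gas phase, the change from B3LYP-D3(BJ)/def2-SVP to ωB97X-D/6-311+G(d,p)//B3LYP-D3(BJ)/def2-SVP raises the barrier, counted from the reactant at its lowest located minimum, by 9.3 kcal/mol.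

Where does the step lead? The path closes on a 14.2 kcal/mol reaction energy in electronic energy between the minima at the two ends of the path at ωB97M-V/def2-TZVP//B3LYP-D3(BJ)/def2-SVP in the gas phase. Beside it stands a 1.1 kcal/mol reaction energy in electronic energy between the minima at the two ends of the path at B3LYP-D3(BJ)/def2-SVP in the gas phase. The last figure is an 18.4 kcal/mol reaction energy in electronic energy between the separate, relaxed molecules of the two sides at ωB97M-V/def2-TZVP//B3LYP-D3(BJ)/def2-SVP in the gas phase. The blind forecast of 8.0 kcal/mol for the reaction energy in electronic energy between the separate, relaxed molecules of the two sides at ωB97M-V/def2-TZVP//B3LYP-D3(BJ)/def2-SVP in the gas phase lies 10.4 kcal/mol under the calculated value.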